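At the reactant end of the path stand two partners, `C[C:2]#[N+:7][CH2-:4]` and `C[C:9]#[C:1]Cc1ccccc1`. One partner has a methyl group on C2; C2 is triple-bonded to N7, and N7, with a formal positive charge, carries the methylene carbon C4, with a formal negative charge. The other partner is an alkyne with C9 and C1 as its triple-bonded carbons: C9 carries a methyl group, C1 a benzyl group.

The step as drawn is `C[C:2]#[N+:7][CH2-:4].C[C:9]#[C:1]Cc1ccccc1>>C[C:2]1=[N:7][CH2:4][C:9](C)=[C:1]1Cc1ccccc1`. Two new bonds form, C2-C1 and C4-C9. The drawn product holds a five-membered ring with one nitrogen atom. Going round that ring, the atoms are C2, N7, C4, C9 and C1. C1-C9 is drawn triple on the left and double on the right, and the carbon-nitrogen triple bond at N7 is likewise drawn double in the ring. As drawn, from left to right, this step is a 1,3-dipolar cycloaddition of a nitrile ylide to an alkyne.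

Each new bond joins a carbon of one partner to a carbon of the other, so the distances to watch are those between C2 and C1 and between C4 and C9. What follows is electronic energy at B3LYP-D3(BJ)/def2-SVP in the gas phase wherever nothing else is named, with each barrier counted from the complex of the two partners. By bond order is meant the Wiberg bond order in the IAO basis. How far apart do these two pairs of atoms stand at the point to look at now? 25% into the stretch of the path in which the bonds change, the electronic energy at B3LYP-D3(BJ)/def2-SVP in the gas phase stands at 13.0 kcal/mol above the complex of the two partners; C2-C1 is 2.48 Å long (bond order 0.17), C4-C9 is 2.53 Å long (0.18).

The four atoms C2, C4, C1 and C9 are the ones that take on new partners. Where does the transition state lie? The transition state lies at 28% of the stretch of the path in which the bonds change.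

How high does that transition state stand? The calculation finds a 13.1 kcal/mol barrier in electronic energy above the complex of the two partners at B3LYP-D3(BJ)/def2-SVP in the gas phase. Beside it stands a 14.5 kcal/mol barrier in electronic energy above the complex of the two partners at ωB97M-V/def2-TZVP//B3LYP-D3(BJ)/def2-SVP in the gas phase.

C2 and C4 are the two ends of the three-atom unit through N7, while C1 and C9 are neighbours in the alkyne. How far have the bond changes come at the transition state? Judged by how far the bond changes have come at the transition state, 20% on average (under 40% early, over 60% late), the transition state is early; the per cent of the stretch says where it lies on the way, which is another measure. Along the path the bonds change in one stage.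

Back to the same two pairs of atoms, C2 with C1 and C4 with C9. How long are these two bonds at the far side of the stretch? 98% into the stretch of the path in which the bonds change, the electronic energy at B3LYP-D3(BJ)/def2-SVP in the gas phase stands at 64.0 kcal/mol below the complex of the two partners; C2-C1 is 1.67 Å long (bond order 0.97), C4-C9 is 1.56 Å long (0.98).

At 98% of that stretch the path is not yet at its end: the energy there lies 21.4 kcal/mol above the minimum at the product end of the path. For the whole step the calculation gives a reaction energy of -85.4 kcal/mol in electronic energy between the minima at the two ends of the path at B3LYP-D3(BJ)/def2-SVP in the gas phase.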